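The reaction as drawn is `C=[C:4]1[O:3][C:5](=O)[C@:8]1(C)C(=O)C(F)(F)F>>C=[C:4]=[C:8](C)C(=O)C(F)(F)F.O=[C:5]=[O:3]`. The step drawn here, read from left to right, is a loss of carbon dioxide from a 4-alkylidene beta-lactone to an allene.

On the left sits a four-membered ring of C4, O3, C5 and C8. C4 carries an exocyclic methylene group. O3 is the ring oxygen, joined to C4 on one side and to C5 on the other. C5 is the lactone carbonyl carbon, with its double-bonded oxygen outside the ring. Inside the ring, C8 is bonded to both C4 and C5. C8 is also the drawn stereocentre, and it carries a methyl group and a trifluoroacetyl group, a ketone carbonyl with a trifluoromethyl group on it. The carbonyl carbon of that ketone is bonded directly to C8. Two bonds of the ring break: C8-C5 and O3-C4. C8-C4 rises to a double bond, and C5-O3 rises to a double bond. C5 and O3 leave with the outer oxygen of C5 as carbon dioxide, `O=C=O`. The other product is the allene `C=[C:4]=[C:8](C)C(=O)C(F)(F)F`, with C4 as its central carbon, double-bonded to the methylene carbon on one side and to C8 on the other.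

Barriers are heights above the reactant at its lowest located minimum; the geometries are those optimised in the gas phase, and a solvent model enters by single-point energies on them; every barrier here is an electronic energy at B3LYP-D3(BJ)/def2-SVP. From the gas phase to a conductor-like polarizable continuum model of acetonitrile this step's barrier goes from 40.6 kcal/mol to 39.7 kcal/mol: the change of medium shifts the barrier by -0.9 kcal/mol. Taking the 60 counted steps of the class together, the barrier shifts by a median of -2.1 kcal/mol, in eight of ten steps by -3.6 kcal/mol to -0.5 kcal/mol; this step belongs to those counted and lies within that span. As for a further step of this class, the barrier in the gas phase less 2.1 kcal/mol serves as the estimate of the one in the conductor-like model of acetonitrile; the margin that goes with the estimate is 1.6 kcal/mol, the span's greatest distance from the median; that margin is on the change of medium alone; at 1.6 kcal/mol the margin is over half of the median's 2.1 kcal/mol: the rule says which way the barrier shifts rather than how far. Taking this step as the case, 40.6 kcal/mol less 2.1 kcal/mol is 38.5 kcal/mol, while the conductor-like model of acetonitrile gives 39.7 kcal/mol; the gap, 1.2 kcal/mol, lies inside the margin; had nothing been taken off, only 0.9 kcal/mol would lie between the two: this step is served better without the rule.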